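`CC(C)C/[CH:4]=[CH:2]/[CH2:5][SiH:6](C)C>>CC(C)C[C@H:4]([CH:2]=[CH2:5])[SiH:6](C)C`

`CC(=O)/[CH:4]=[CH:2]/[CH2:5][SiH:6](C)C>>CC(=O)[C@@H:4]([CH:2]=[CH2:5])[SiH:6](C)C`

The two reactions drawn here belong to one class: read from left to right, each is a 1,3-silyl shift of an allylsilane.

What stays the same in both reactions is the reacting chain of four atoms. In the isobutyl member and the acetyl member alike, C4 is joined to C2 by a double bond, C2 is joined to C5 by a single bond, and C5, a methylene carbon, carries the silicon atom Si6. Two methyl groups and one hydrogen sit on Si6, and all three stay there. In both reactions the Si6-C4 bond forms and the Si6-C5 bond breaks. C5-C2 rises to a double bond, and C2-C4 drops to a single bond.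

The one group that is changed is the group on C4. In the isobutyl member, C4 carries an isobutyl group, attached through its methylene carbon. In the acetyl member, C4 carries an acetyl group, attached through its carbonyl carbon, and the carbon-oxygen double bond of that group stays intact. The changed group therefore sits directly on a reacting atom, the one that gains the bond to silicon. In each product, C4 bears Si6, one hydrogen, the changed group and a terminal vinyl group made up of C2 and C5.

A gap is called only where it is larger than 1.0 kcal/mol; both media use one set of geometries, optimised in the gas phase; all barriers here are electronic energies from one level, B3LYP-D3(BJ)/def2-SVP; the zero of both barriers is the reactant at its lowest located minimum.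

In the gas phase, the isobutyl member has a barrier of 51.3 kcal/mol and the acetyl member one of 42.9 kcal/mol: the acetyl member has the lower barrier, by 8.4 kcal/mol.

In a conductor-like polarizable continuum model of toluene the barrier is 51.0 kcal/mol for the isobutyl member and 42.1 kcal/mol for the acetyl member; the gap is 8.9 kcal/mol, and the lower barrier is the acetyl member's.

Between the gas phase and the conductor-like model of toluene the two barriers move by -0.3 kcal/mol (the isobutyl member) and -0.8 kcal/mol (the acetyl member); the gap between the two, counted as the acetyl member's barrier less the isobutyl member's, changes from -8.4 kcal/mol to -8.9 kcal/mol, by 0.5 kcal/mol.

For the 245 pairs counted in this class, which 186 reactions make up, barriers move by 0.6 kcal/mol in the median, gaps by 0.2 kcal/mol, each taken without its sign; in eight of ten pairs the gap moves by 0.5 kcal/mol at most; where the gap is called in the gas phase, in 158 pairs, the order holds in the conductor-like model of toluene in 154, turns in none and is too close to call in 4; the count takes in this pair too.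

Turning to a further pair of the class, the gap in the gas phase stands for the gap in the conductor-like model of toluene, give or take 0.5 kcal/mol in eight cases of ten; against a gap's 0.2 kcal/mol, a barrier's own median move is 0.6 kcal/mol: twice as much or more; these numbers leave aside how near the continuum model comes to the truth.

With 0.5 kcal/mol, the move of this pair's gap lies within the allowance of 0.5 kcal/mol; the order of the two holds, with the acetyl member the lower in the gas phase as in the conductor-like model of toluene.

How often such an estimate holds was counted on some computed cases of the class; for further cases it may hold less often.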